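`C[C@:6]1([CH:1]=O)[CH:8]=[CH:5][CH:2]=[C:7]1Br`

The five-membered carbon ring has one saturated carbon, C6, which carries a methyl group and a formyl group whose carbon is C1. One ring neighbour of C6 is C7, a carbon of a ring double bond that carries a bromine atom; the other neighbour is C8, which belongs to the second ring double bond. The remaining ring atoms, C5 and C2, each bear one hydrogen. The step as drawn is `C[C@:6]1([CH:1]=O)[CH:8]=[CH:5][CH:2]=[C:7]1Br>>C[C:6]1=[CH:8][CH:5]=[CH:2][C@@:7]1(Br)[CH:1]=O`. The step drawn here, read from left to right, is a [1,5]-sigmatropic shift of an acyl group around a cyclopentadiene ring. C1-C6 breaks and C1-C7 forms. C7 then bears the bromine atom and the formyl group. C6-C8 and C2-C5 rise to double bonds, while C7-C2 and C5-C8 drop to single bonds.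

From the structures one would expect the formyl carbon to be well suited to such a shift. The forecaster reasoned that the empty pi orbital of C1 could interact with the diene while its bond to the ring loosened, and that this should stabilise the transition state and bring the barrier down. The forecaster expected the methyl group on C6 and the bromine atom on C7 to offset each other largely, so the transition state should lie about midway between the two ends. The forecaster reasoned that the old bond would lengthen as the new one shortened in one continuous motion. The two bond changes should then run together, and the path should pass through a single stage.

For the path, unless the sentence names something else, read every energy as electronic energy at B3LYP-D3(BJ)/def2-SVP in the gas phase and every barrier as measured from the minimum at the reactant end of the path. By bond order is meant the Wiberg bond order in the IAO basis. Start with C1 and its two ring partners, C6 and C7. 1% of the way along the stretch of the path in which the bonds change, the electronic energy at B3LYP-D3(BJ)/def2-SVP in the gas phase lies 3.0 kcal/mol above the minimum at the reactant end of the path; C1-C7 measures 2.27 Å (bond order 0.08), C1-C6 measures 1.58 Å (0.85).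

Where does the transition state lie? The transition state is reached at 50% of the stretch of the path in which the bonds change. The blind forecast that the transition state would be central holds: at the transition state the two forming and breaking bonds stand, on average, at 50% of their change in bond order; under 40% counts as early and over 60% as late, so it is central; the per cent of the stretch measures something else, the place on the way.

How high is the transition state? The calculation yields a barrier that comes to 16.8 kcal/mol above the minimum at the reactant end of the path, in electronic energy at ωB97M-V/def2-TZVP//B3LYP-D3(BJ)/def2-SVP in the gas phase. Beside it stands a barrier that comes to 16.3 kcal/mol above the minimum at the reactant end of the path, in electronic energy at B3LYP-D3(BJ)/def2-SVP in the gas phase. The blind forecast of 22.0 kcal/mol for the barrier in electronic energy above the minimum at the reactant end of the path at B3LYP-D3(BJ)/def2-SVP in the gas phase proved 5.7 kcal/mol too high.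

In what sequence do C1-C6 and C1-C7 change? C1-C7 is half changed at 53% of the stretch of the path in which the bonds change; C1-C6 is half changed at 46% of that stretch. The blind forecast that the two bonds would change together along the path is one that the numbers lean against: they put the breaking of C1-C6 ahead, though not by enough on every measure for a firm call. The forecast that the path would run in one stage holds: the path runs in one stage.

Back to C7, the carbon with the bromine atom, and C6, the carbon with the methyl group. 99% of the way along the stretch of the path in which the bonds change, the electronic energy at B3LYP-D3(BJ)/def2-SVP in the gas phase lies 3.2 kcal/mol above the minimum at the reactant end of the path; C1-C7 measures 1.57 Å (bond order 0.87), C1-C6 measures 2.28 Å (0.07). From the point at 99% of that stretch the energy has 2.5 kcal/mol yet to fall to the minimum at the product end of the path. The step carries a 0.7 kcal/mol reaction energy between the minima at the two ends of the path, in electronic energy at B3LYP-D3(BJ)/def2-SVP in the gas phase.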